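`C/[CH:9]=[S+:8]/[O-:4].C[C:2]#[C:7]c1ccoc1`

Trust the drawing and nothing beyond it: two bonds have to be made, C9-C7 and O4-C2, in `C/[CH:9]=[S+:8]/[O-:4].C[C:2]#[C:7]c1ccoc1>>C[C@@H:9]1[S:8][O:4][C:2](C)=[C:7]1c1ccoc1`. Read the sides plainly. On the left stands the sulfine `C/[CH:9]=[S+:8]/[O-:4]`, with C9 joined to S8 by a double bond and S8 joined to O4, a formal plus charge on S8 and a formal minus charge on O4. C9 carries a methyl group and one hydrogen. Beside it stands the alkyne `C[C:2]#[C:7]c1ccoc1`, whose triple bond C7-C2 has a methyl group on C2 and a furan ring on C7. On the right stands `C[C@@H:9]1[S:8][O:4][C:2](C)=[C:7]1c1ccoc1`. Its new ring has five atoms, C9, S8, O4, C2 and C7, and both formal charges are gone. C9-S8 drops to a single bond. C7-C2 is drawn double there, S8-O4 single. Each pair of atoms bonded on the left is still bonded on the right.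

As drawn, from left to right, this step is a 1,3-dipolar cycloaddition of a sulfine (a thiocarbonyl oxide) to an alkyne.

Two atom pairs carry the question, C9 with C7 and O4 with C2. A sceptic wants the terms of any number settled ahead of it. What follows is electronic energy at B3LYP-D3(BJ)/def2-SVP in the gas phase wherever nothing else is named, with each barrier counted from the complex of the two partners. The bond orders are of Wiberg's kind, in the IAO basis and the charges are IAO charges.

What distances does the calculation give for C9-C7 and O4-C2 on the climb? At 26% of the stretch of the path in which the bonds change the electronic energy at B3LYP-D3(BJ)/def2-SVP in the gas phase is 18.9 kcal/mol above the complex of the two partners, with C9-C7 at 2.45 Å (bond order 0.17), O4-C2 at 2.21 Å (0.19).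

Where does the transition state lie? The transition state lies at 39% of the stretch of the path in which the bonds change.

Early or late, then? Judged by how far the bond changes have come, the transition state is early.

How high does the calculation put that saddle point? The answer is a barrier in electronic energy above the complex of the two partners at B3LYP-D3(BJ)/def2-SVP in the gas phase that comes to 20.9 kcal/mol. Beside it stands a barrier in electronic energy above the complex of the two partners at ωB97M-V/def2-TZVP//B3LYP-D3(BJ)/def2-SVP in the gas phase that comes to 27.5 kcal/mol.

The path runs in one stage.

Past the saddle point, what has become of C9-C7 and O4-C2? At 48% of the stretch of the path in which the bonds change the electronic energy at B3LYP-D3(BJ)/def2-SVP in the gas phase is 19.5 kcal/mol above the complex of the two partners, with C9-C7 at 2.19 Å (bond order 0.44), O4-C2 at 1.96 Å (0.46). The point at 48% of that stretch is not the path's end: its energy stands 71.5 kcal/mol above the minimum at the product end of the path. For the whole step the calculation has a reaction energy in electronic energy between the minima at the two ends of the path at B3LYP-D3(BJ)/def2-SVP in the gas phase that comes to -52.0 kcal/mol. Oxidised sulfur needs a larger basis than def2-SVP. This step's reaction energy is better taken from ωB97M-V/def2-TZVP, which on the same geometries gives -44.6 kcal/mol.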